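Swap the group on the aryl ring of a nitrile sulfide: how much does the barrier for its addition to chloroacetylene actually move?

All seven reactions do the same job on the same partner, `C#CCl`, and the methoxymethyl case can stand as the model: `COCc1cccc([C:1]#[N+:9][S-:4])c1.Cl[C:8]#[CH:2]>>COCc1cccc(-[c:1]2[n:9][s:4][c:8](Cl)[cH:2]2)c1`. The nitrile sulfide brings the chain C1, N9, S4, with the aryl ring on C1. The alkyne brings C8, which carries the chlorine, and C2, which carries the hydrogen. Two new bonds form, C1-C2 and S4-C8. C1-N9 and C2-C8 are drawn as triple bonds in the reactants and as ring bonds in the product. The product is a five-membered ring with sulfur and nitrogen side by side, and the aryl group and the chlorine both stay on it.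

The only thing that differs is one group on the benzene ring, and it always stands in the same place, meta to the ring carbon that carries C1. Compare `CCOc1cccc(C#[N+][S-])c1` with `CC(=O)c1cccc(C#[N+][S-])c1`: the reacting chain is identical and only the group at that position has changed. I would sort the seven in two ways. By the atom that ties the group to the ring, acetoxy, ethoxy and methoxycarbonyloxy are joined through oxygen, while methoxymethyl, ethyl, methoxycarbonyl and acetyl are joined through carbon. By the carbonyl, acetoxy, methoxycarbonyl, methoxycarbonyloxy and acetyl have one, and methoxymethyl, ethoxy and ethyl have none.

Three questions are open. How high are the barriers, does the reaction energy go with them, and does the geometry at the transition state change from group to group?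

Barriers are counted from the separated molecules; unless something else is named they are given in electronic energy, in the gas phase, at ωB97M-V/def2-TZVP//B3LYP-D3(BJ)/def2-SVP. Take a carbon-linked group beside an oxygen-linked one: the barrier in electronic energy above the separated molecules at ωB97M-V/def2-TZVP//B3LYP-D3(BJ)/def2-SVP in the gas phase for the methoxymethyl member, 12.3 kcal/mol, and that for the acetoxy member, 11.4 kcal/mol, are about the same. Now two groups joined through carbon: the barrier in electronic energy above the separated molecules at ωB97M-V/def2-TZVP//B3LYP-D3(BJ)/def2-SVP in the gas phase for the ethyl member, 12.3 kcal/mol, and that for the methoxycarbonyl member, 12.1 kcal/mol, are about the same. Two groups that each carry a carbonyl come next: the barrier in electronic energy above the separated molecules at ωB97M-V/def2-TZVP//B3LYP-D3(BJ)/def2-SVP in the gas phase for the acetyl member, 12.3 kcal/mol, is higher than that for the methoxycarbonyloxy member, 11.2 kcal/mol. The remaining member is ethoxy, and the highest barrier in electronic energy above the separated molecules at ωB97M-V/def2-TZVP//B3LYP-D3(BJ)/def2-SVP in the gas phase in the series is 13.4 kcal/mol, for the ethoxy member. Over all seven the calculation finds a range of 2.2 kcal/mol between the lowest and the highest value of the barrier in electronic energy above the separated molecules at ωB97M-V/def2-TZVP//B3LYP-D3(BJ)/def2-SVP in the gas phase in the series.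

Does the reaction energy travel with the barrier? The oxygen-linked groups give a reaction energy for the ethoxy member of -90.0 kcal/mol in electronic energy between the separate, relaxed molecules of the two sides at ωB97M-V/def2-TZVP//B3LYP-D3(BJ)/def2-SVP in the gas phase, a reaction energy for the acetoxy member of -90.5 kcal/mol in electronic energy between the separate, relaxed molecules of the two sides at ωB97M-V/def2-TZVP//B3LYP-D3(BJ)/def2-SVP in the gas phase and a reaction energy for the methoxycarbonyloxy member of -91.2 kcal/mol in electronic energy between the separate, relaxed molecules of the two sides at ωB97M-V/def2-TZVP//B3LYP-D3(BJ)/def2-SVP in the gas phase. The carbon-linked groups with a carbonyl give a reaction energy for the acetyl member of -91.8 kcal/mol in electronic energy between the separate, relaxed molecules of the two sides at ωB97M-V/def2-TZVP//B3LYP-D3(BJ)/def2-SVP in the gas phase and a reaction energy for the methoxycarbonyl member of -91.7 kcal/mol in electronic energy between the separate, relaxed molecules of the two sides at ωB97M-V/def2-TZVP//B3LYP-D3(BJ)/def2-SVP in the gas phase. The remaining carbon-linked pair brings a reaction energy for the methoxymethyl member of -90.6 kcal/mol in electronic energy between the separate, relaxed molecules of the two sides at ωB97M-V/def2-TZVP//B3LYP-D3(BJ)/def2-SVP in the gas phase and a reaction energy for the ethyl member of -90.1 kcal/mol in electronic energy between the separate, relaxed molecules of the two sides at ωB97M-V/def2-TZVP//B3LYP-D3(BJ)/def2-SVP in the gas phase. Across the series the barrier in electronic energy above the separated molecules at ωB97M-V/def2-TZVP//B3LYP-D3(BJ)/def2-SVP in the gas phase shows no usable straight-line relation with the reaction energy in electronic energy between the separate, relaxed molecules of the two sides at ωB97M-V/def2-TZVP//B3LYP-D3(BJ)/def2-SVP in the gas phase.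

That leaves the transition state itself. How far has each of C1-C2 and S4-C8 come there, and does the group on the ring alter that? By bond order is meant the Wiberg bond order in the IAO basis, by charge the IAO charge, at B3LYP-D3(BJ)/def2-SVP. The transition state is early in all seven members. The ethoxy case shows lengths of 2.31 Å for C1-C2 and 2.76 Å for S4-C8 at the transition state of the ethoxy member, and at the transition state of the ethoxy member, C1-C2 and S4-C8 are about equally far along. With the methoxycarbonyloxy group on the ring, the optimised structure has lengths of 2.31 Å for C1-C2 and 2.77 Å for S4-C8 at the transition state of the methoxycarbonyloxy member, and at the transition state of the methoxycarbonyloxy member, C1-C2 and S4-C8 are about equally far along.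

The sulfur end is the one to check across the remaining groups. The optimised structures place S4-C8 at 2.75 Å at the transition state of the ethyl member, S4-C8 at 2.76 Å at the transition state of the methoxymethyl member and S4-C8 at 2.78 Å at the transition state of the methoxycarbonyl member. Two further structures have S4-C8 at 2.79 Å at the transition state of the acetyl member and S4-C8 at 2.77 Å at the transition state of the acetoxy member.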